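I start from the drawing: `N#Cc1ccc([N:3]=[N+:6]=[N-:1])cc1.O=C(C(F)(F)F)[CH:4]=[CH2:5]>>N#Cc1ccc([N:3]2[N:6]=[N:1][CH2:5][C@@H:4]2C(=O)C(F)(F)F)cc1`. N3 carries a benzene ring, and that ring has a cyano group opposite N3. N6 stands between N3 and N1. N1 is the terminal nitrogen and carries no group. On the other molecule, C4 carries a carbonyl group, and the carbonyl carbon carries a trifluoromethyl group. C5 is a methylene end.

Now the bonds. Two bonds form: N3-C4 and N1-C5. C4-C5 drops to a single bond. N3-N6 drops to a single bond. The product has a five-membered ring of N3, N6, N1, C5 and C4.

The step drawn here, read from left to right, is a 1,3-dipolar cycloaddition of an azide to an alkene.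

At the saddle point, the reacting atoms form a ring of five atoms. That saddle point and the minima on both sides were optimised at B3LYP-D3(BJ)/def2-SVP. I fix that in my mind, because every other level here is a single point on those same geometries.

Two questions are open. How high is the barrier at the geometry's own level? How far does the number differ at the other levels?

I need a reference for my energies. The setting, unless another is named: electronic energy, B3LYP-D3(BJ)/def2-SVP, the gas phase, with a barrier measured from the separated molecules.

I begin at home. The calculation gives a 9.7 kcal/mol barrier above the separated molecules, in electronic energy at B3LYP-D3(BJ)/def2-SVP in the gas phase. For the whole step, I note a reaction energy that comes to -25.1 kcal/mol between the separate, relaxed molecules of the two sides, in electronic energy at B3LYP-D3(BJ)/def2-SVP in the gas phase.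

I take ωB97M-V/def2-TZVP next. On those same geometries, I get a 17.0 kcal/mol barrier above the separated molecules, in electronic energy at ωB97M-V/def2-TZVP//B3LYP-D3(BJ)/def2-SVP in the gas phase. The step as a whole comes with a reaction energy that comes to -27.1 kcal/mol between the separate, relaxed molecules of the two sides, in electronic energy at ωB97M-V/def2-TZVP//B3LYP-D3(BJ)/def2-SVP in the gas phase. Now I write down the shift for this barrier. In electronic energy in the gas phase, the change from B3LYP-D3(BJ)/def2-SVP to ωB97M-V/def2-TZVP//B3LYP-D3(BJ)/def2-SVP raises the barrier, counted from the separated molecules, by 7.3 kcal/mol.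

One level remains: ωB97X-D/6-311+G(d,p). Here I get a 16.1 kcal/mol barrier above the separated molecules, in electronic energy at ωB97X-D/6-311+G(d,p)//B3LYP-D3(BJ)/def2-SVP in the gas phase. The step as a whole carries a reaction energy that comes to -27.5 kcal/mol between the separate, relaxed molecules of the two sides, in electronic energy at ωB97X-D/6-311+G(d,p)//B3LYP-D3(BJ)/def2-SVP in the gas phase. I write down the shift for this one too. In electronic energy in the gas phase, the change from B3LYP-D3(BJ)/def2-SVP to ωB97X-D/6-311+G(d,p)//B3LYP-D3(BJ)/def2-SVP raises the barrier, counted from the separated molecules, by 6.4 kcal/mol.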